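Let us start with what stands on the board: `[CH2:8]=[CH:1][CH:4]=[CH2:3].FC[CH:6]=[O:2]>>FC[C@@H:6]1[CH2:8][CH:1]=[CH:4][CH2:3][O:2]1`. Read across, the plain diene `[CH2:8]=[CH:1][CH:4]=[CH2:3]` meets the aldehyde `[O:2]=[CH:6]CF`, which carries a fluoromethyl group on its carbonyl carbon C6. Two bonds form, C8-C6 and C3-O2, and a ring of six atoms closes with one oxygen in it. On the way, C6-O2, C1-C8 and C3-C4 drop to single bonds and C1-C4 rises to a double bond.

Now we make one change. We swap a hydrogen on C3 for a trimethylsiloxy group, which gives the diene `[CH2:8]=[CH:1]/[CH:4]=[CH:3]/O[Si](C)(C)C`. The group is joined through its oxygen directly to C3, an atom that takes on a new bond, and everything else stays as drawn.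

What would we look for from the structures alone? The forecaster reasoned that the diene would supply electrons to the carbonyl. It reasoned that the fluorine should make C6 more electrophilic. It thought that an oxygen group on C3 should enrich the diene. It expected the nucleophilic character to gather on C8, and that atom should attack C6. The forecaster argued that a donor on the diene and an acceptor on the aldehyde would be a well matched pair. The forecaster expected the trimethylsiloxy member to have the lower barrier, and it guessed a figure for the gap.

Unless something else is named, barriers are counted from the separated molecules and given in electronic energy, in the gas phase, at ωB97M-V/def2-TZVP//B3LYP-D3(BJ)/def2-SVP. The blind forecast that the trimethylsiloxy member would have the lower barrier holds: the barrier in electronic energy above the separated molecules at ωB97M-V/def2-TZVP//B3LYP-D3(BJ)/def2-SVP in the gas phase for the trimethylsiloxy member, 14.3 kcal/mol, is lower than that for the hydrogen member, 22.3 kcal/mol. On the size of the gap, the blind forecast of 7.0 kcal/mol for the gap by which the trimethylsiloxy member would lie below the other, both barriers taken in electronic energy above the separated molecules at ωB97M-V/def2-TZVP//B3LYP-D3(BJ)/def2-SVP in the gas phase, came out 1.0 kcal/mol too small, which counts as a hit. From one member to the other, the barrier in electronic energy above the separated molecules at ωB97M-V/def2-TZVP//B3LYP-D3(BJ)/def2-SVP in the gas phase of the trimethylsiloxy member lies 8.0 kcal/mol below that of the hydrogen member.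

Now we look inside the two transition states, and we need our terms for that: by bond order is meant the Wiberg bond order in the IAO basis, by charge the IAO charge, at B3LYP-D3(BJ)/def2-SVP. The group stands on C3. The bond to ask about next is C3-O2. How far has it come in each member? The share of its change in bond order that C3-O2 has made at the transition state of the hydrogen member, 35%, is larger than that at the transition state of the trimethylsiloxy member, 23%. Then comes the other new bond, C8-C6, with its two end atoms. The two members are about the same in the share of its change in bond order that C8-C6 has made, the charge on C8 and the charge on C6, all at the transition state. Now we put the two new bonds of the trimethylsiloxy member beside each other. At the transition state of the trimethylsiloxy member, C3-O2 is less advanced than C8-C6.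

We turn to the atom that carries the change. The charge on C3 at the transition state of the trimethylsiloxy member, 0.21 e, is more positive than that at the transition state of the hydrogen member, -0.13 e. Where does the step end for each member? The reaction energy in electronic energy between the separate, relaxed molecules of the two sides at ωB97M-V/def2-TZVP//B3LYP-D3(BJ)/def2-SVP in the gas phase for the trimethylsiloxy member, -33.6 kcal/mol, is lower than that for the hydrogen member, -29.8 kcal/mol. A second pair of barriers belongs on the board as well: the barrier in electronic energy above the separated molecules at B3LYP-D3(BJ)/def2-SVP in the gas phase for the hydrogen member, 16.4 kcal/mol, is higher than that for the trimethylsiloxy member, 7.5 kcal/mol.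

That leaves the oxygen of the old carbonyl, O2. The charge on O2 at the transition state of the trimethylsiloxy member, -0.52 e, is more negative than that at the transition state of the hydrogen member, -0.45 e. Does the charge on O2 go along with the barrier here?

In this pair the lower barrier in electronic energy above the separated molecules at ωB97M-V/def2-TZVP//B3LYP-D3(BJ)/def2-SVP in the gas phase goes with the more negative charge on O2 at the transition state.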